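`COc1ccccc1-[n:8]1[n:2][cH:1][n:3][n:4]1`

What sits on the reacting atoms? N8 carries the aryl ring, and a methoxy group stands on the ring carbon next to the point of attachment. C1 carries the one hydrogen of the five-membered ring. N3 and N4 are joined to each other and carry no substituent, and N2 lies between N8 and C1. The reaction as drawn is `COc1ccccc1-[n:8]1[n:2][cH:1][n:3][n:4]1>>COc1ccccc1[N-:8][N+:2]#[CH:1].[N:3]#[N:4]`. As drawn, from left to right, this step is a loss of dinitrogen from a 2-substituted tetrazole to a nitrile imine.

What has to happen? Two bonds break, C1-N3 and N8-N4, and the pair N3 and N4 leaves as dinitrogen. In the drawn product, N2 and C1 are joined by a triple bond, N2 bears a formal positive charge and N8 a formal negative one.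

The saddle point and the minima on both sides were optimised at B3LYP-D3(BJ)/def2-SVP, and every other level here is a single point on those geometries. A sceptic then has to ask how high the barrier is at each level, and how far apart the values lie. The setting, unless another is named: electronic energy, B3LYP-D3(BJ)/def2-SVP, the gas phase, with a barrier measured from the reactant at its lowest located minimum. The level of the geometry itself gives a barrier of 38.3 kcal/mol at B3LYP-D3(BJ)/def2-SVP in the gas phase, in electronic energy, above the reactant at its lowest located minimum.

What do the other levels give for this saddle point? Start with the level whose name carries the same functional stem: the single point there yields a barrier of 38.3 kcal/mol at B3LYP/6-31G(d)//B3LYP-D3(BJ)/def2-SVP in the gas phase, in electronic energy, above the reactant at its lowest located minimum. A level with a different name in both its parts comes next, with a barrier of 45.5 kcal/mol at M06-2X/6-311+G(d,p)//B3LYP-D3(BJ)/def2-SVP in the gas phase, in electronic energy, above the reactant at its lowest located minimum. The third level shares its basis set with the level of the geometry, and it returns a barrier of 49.8 kcal/mol at ωB97X-D/def2-SVP//B3LYP-D3(BJ)/def2-SVP in the gas phase, in electronic energy, above the reactant at its lowest located minimum.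

What of the two ends of the path, the reactant and the separated products? The level of the geometry gives a 19.9 kcal/mol reaction energy at B3LYP-D3(BJ)/def2-SVP in the gas phase, in electronic energy, between the separate, relaxed molecules of the two sides. The level with the same stem gives a 19.3 kcal/mol reaction energy at B3LYP/6-31G(d)//B3LYP-D3(BJ)/def2-SVP in the gas phase, in electronic energy, between the separate, relaxed molecules of the two sides. Next stands a 19.8 kcal/mol reaction energy at M06-2X/6-311+G(d,p)//B3LYP-D3(BJ)/def2-SVP in the gas phase, in electronic energy, between the separate, relaxed molecules of the two sides. The third level returns a 27.5 kcal/mol reaction energy at ωB97X-D/def2-SVP//B3LYP-D3(BJ)/def2-SVP in the gas phase, in electronic energy, between the separate, relaxed molecules of the two sides.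

How far does each barrier lie from the value at the level of the geometry? Taking the levels in the same sequence, from B3LYP-D3(BJ)/def2-SVP to B3LYP/6-31G(d)//B3LYP-D3(BJ)/def2-SVP the barrier, counted from the reactant at its lowest located minimum, moves by 0.0 kcal/mol: the two values count as about the same; both barriers are in electronic energy in the gas phase. Next, with B3LYP-D3(BJ)/def2-SVP as the reference, M06-2X/6-311+G(d,p)//B3LYP-D3(BJ)/def2-SVP gives a barrier, counted from the reactant at its lowest located minimum, that is 7.2 kcal/mol higher, in electronic energy in the gas phase. For the third level, with B3LYP-D3(BJ)/def2-SVP as the reference, ωB97X-D/def2-SVP//B3LYP-D3(BJ)/def2-SVP gives a barrier, counted from the reactant at its lowest located minimum, that is 11.5 kcal/mol higher, in electronic energy in the gas phase.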